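`C=C[N:8]=[N+:1]=[N-:6].Fc1ccccc1[C:3]#[CH:2]`

Two bonds have to be made, N8-C2 and N6-C3, and none is drawn as breaking, as we read from left to right through `C=C[N:8]=[N+:1]=[N-:6].Fc1ccccc1[C:3]#[CH:2]>>C=C[n:8]1[n:1][n:6][c:3](-c2ccccc2F)[cH:2]1`. As drawn, from left to right, this step is a 1,3-dipolar cycloaddition of an azide to an alkyne. Let us take the drawing slowly. In the azide, N8 carries the vinyl group, N6 is the terminal nitrogen, and N1 stands between them. In the alkyne, C3 carries the fluorinated benzene ring and C2 carries the hydrogen. N8 has to reach C2, and N6 has to reach C3. The product has a five-membered ring, with the vinyl group on one nitrogen and the fluorinated benzene ring on a carbon.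

We have one saddle point for this step, and it comes, like the minima on both sides, from optimisation at B3LYP-D3(BJ)/def2-SVP in the gas phase. Every other level on our board is a single point on those geometries. What happens to the barrier when we keep these structures and swap only the basis set? What happens when we swap only the functional? And what happens when we swap both at once?

One convention for the whole board: here the level is B3LYP-D3(BJ)/def2-SVP in the gas phase, energies are told in electronic energy and a barrier is measured from the separated molecules, save where something else is named.

We start with the basis set: from B3LYP-D3(BJ)/def2-SVP to B3LYP-D3(BJ)/6-31G(d)//B3LYP-D3(BJ)/def2-SVP the barrier, counted from the separated molecules, moves by 0.8 kcal/mol: the two values count as about the same; both barriers are in electronic energy in the gas phase. Now the functional, on the basis set we began with: from B3LYP-D3(BJ)/def2-SVP to PBE0-D3(BJ)/def2-SVP//B3LYP-D3(BJ)/def2-SVP the barrier, counted from the separated molecules, moves by 0.2 kcal/mol: the two values count as about the same; both barriers are in electronic energy in the gas phase. The remaining level brings a different functional and a different basis set: from B3LYP-D3(BJ)/def2-SVP to M06-2X/def2-TZVP//B3LYP-D3(BJ)/def2-SVP the barrier, counted from the separated molecules, rises by 8.7 kcal/mol; both barriers are in electronic energy in the gas phase.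

With the shifts in view, we turn to the barriers themselves. Our starting level carries a 15.5 kcal/mol barrier above the separated molecules, in electronic energy at B3LYP-D3(BJ)/def2-SVP in the gas phase. The swap of basis set gives a 14.7 kcal/mol barrier above the separated molecules, in electronic energy at B3LYP-D3(BJ)/6-31G(d)//B3LYP-D3(BJ)/def2-SVP in the gas phase. Next on the board goes a 15.3 kcal/mol barrier above the separated molecules, in electronic energy at PBE0-D3(BJ)/def2-SVP//B3LYP-D3(BJ)/def2-SVP in the gas phase. The column closes with a 24.2 kcal/mol barrier above the separated molecules, in electronic energy at M06-2X/def2-TZVP//B3LYP-D3(BJ)/def2-SVP in the gas phase.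

Now we look at the other end of the path, the product against the two starting molecules, in the same order of levels. Our starting level has a reaction energy that comes to -75.2 kcal/mol between the separate, relaxed molecules of the two sides, in electronic energy at B3LYP-D3(BJ)/def2-SVP in the gas phase. The swap of basis set gives a reaction energy that comes to -77.0 kcal/mol between the separate, relaxed molecules of the two sides, in electronic energy at B3LYP-D3(BJ)/6-31G(d)//B3LYP-D3(BJ)/def2-SVP in the gas phase. Beneath it we write a reaction energy that comes to -84.3 kcal/mol between the separate, relaxed molecules of the two sides, in electronic energy at PBE0-D3(BJ)/def2-SVP//B3LYP-D3(BJ)/def2-SVP in the gas phase. The board ends with a reaction energy that comes to -71.9 kcal/mol between the separate, relaxed molecules of the two sides, in electronic energy at M06-2X/def2-TZVP//B3LYP-D3(BJ)/def2-SVP in the gas phase.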